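What is the barrier of the step `[CH:9]#[N+:5][CH2-:8].C1CO[CH:3]=[CH:4]C1>>C1CO[C@H:3]2[CH2:8][N:5]=[CH:9][C@H:4]2C1`, and which of several possible numbers carries that name?

C9-C4 and C8-C3 are the two new bonds, and C4-C3 drops to a single bond. On the left, C9 is the terminal carbon of the carbon-nitrogen triple bond, N5 bears the formal positive charge, and C8 is the methylene end with the formal negative charge. C3 and C4 are the two alkene carbons of the oxygen-containing ring, and C3 is the one bonded to the ring oxygen. As drawn, from left to right, this step is a 1,3-dipolar cycloaddition of a nitrile ylide to an alkene. The carbon-nitrogen triple bond appears as a double bond on the right, and the formal charges are gone.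

Three questions remain open. How high does the saddle point lie above the two separated molecules? How far does that figure move from one kind of energy to the next? And where does the step end?

Start with the bare electronic energy. The level is ωB97M-V/def2-TZVP//B3LYP-D3(BJ)/def2-SVP in the gas phase, the energies are given in electronic energy and a barrier is counted from the separated molecules, unless something else is named. The calculation arrives at a barrier of 14.5 kcal/mol above the separated molecules, in electronic energy at ωB97M-V/def2-TZVP//B3LYP-D3(BJ)/def2-SVP in the gas phase. The saddle point stays the same in everything below; only the kind of energy changes.

Zero-point energy is the vibrational energy that a molecule retains in its lowest vibrational state. Counting it for the saddle point and for both reactants yields a barrier of 15.6 kcal/mol above the separated molecules, in electronic energy with zero-point energy at ωB97M-V/def2-TZVP//B3LYP-D3(BJ)/def2-SVP in the gas phase. The barrier, counted from the separated molecules, rises by 1.1 kcal/mol when electronic energy with zero-point energy takes the place of electronic energy at B3LYP-D3(BJ)/def2-SVP in the gas phase.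

Enthalpy is the next term on the way. It gives a barrier of 15.1 kcal/mol above the separated molecules, in enthalpy at ωB97M-V/def2-TZVP//B3LYP-D3(BJ)/def2-SVP in the gas phase. The barrier, counted from the separated molecules, moves by 0.6 kcal/mol when enthalpy takes the place of electronic energy at B3LYP-D3(BJ)/def2-SVP in the gas phase: the two values count as about the same.

Free energy comes next, first in its harmonic form. Here the saddle point stands at a barrier of 27.2 kcal/mol above the separated molecules, in free energy (harmonic, 1 atm) at ωB97M-V/def2-TZVP//B3LYP-D3(BJ)/def2-SVP in the gas phase. The barrier, counted from the separated molecules, rises by 12.7 kcal/mol when free energy (harmonic, 1 atm) takes the place of electronic energy at B3LYP-D3(BJ)/def2-SVP in the gas phase.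

The treatment of the low modes is the next choice to make. Their treatment after Grimme yields a barrier of 27.5 kcal/mol above the separated molecules, in free energy (low modes after Grimme, 1 atm) at ωB97M-V/def2-TZVP//B3LYP-D3(BJ)/def2-SVP in the gas phase.

The standard state is the remaining choice. Changing it in the harmonic treatment leads to a barrier of 25.3 kcal/mol above the separated molecules, in free energy (harmonic, 1 M) at ωB97M-V/def2-TZVP//B3LYP-D3(BJ)/def2-SVP in the gas phase. The same change with the low modes treated after Grimme leads to a barrier of 25.7 kcal/mol above the separated molecules, in free energy (low modes after Grimme, 1 M) at ωB97M-V/def2-TZVP//B3LYP-D3(BJ)/def2-SVP in the gas phase. The barrier, counted from the separated molecules, rises by 11.2 kcal/mol when free energy (low modes after Grimme, 1 M) takes the place of electronic energy at B3LYP-D3(BJ)/def2-SVP in the gas phase.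

That leaves the end of the path, the product with its new five-membered ring fused to the six-membered ring of the starting alkene. The step has a reaction energy that comes to -66.7 kcal/mol between the minima at the two ends of the path, in electronic energy at ωB97M-V/def2-TZVP//B3LYP-D3(BJ)/def2-SVP in the gas phase. The same step has a reaction energy that comes to -58.4 kcal/mol between the minima at the two ends of the path, in electronic energy at B3LYP-D3(BJ)/def2-SVP in the gas phase.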